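`CC[n:7]1[n:8][c:3](-c2ccccn2)[o:5][c:1]1=O`

Ethyl sits on N7. A pyridyl ring sits on C3, joined through the carbon next to its nitrogen. C1 carries the carbonyl oxygen. N7 is bonded to N8 and C1, N8 links N7 to C3, and O5 bridges C3 and C1. The ring holds five atoms.

I write the step down: `CC[n:7]1[n:8][c:3](-c2ccccn2)[o:5][c:1]1=O>>CC[N-:7][N+:8]#[C:3]c1ccccn1.O=[C:1]=[O:5]`.

As drawn, from left to right, this step is a loss of carbon dioxide from a 1,3,4-oxadiazol-2(3H)-one to a nitrile imine.

Two bonds break, C3-O5 and N7-C1. C1-O5 rises to a double bond, and C1 leaves with O5 and its carbonyl oxygen as carbon dioxide. N7, N8 and C3 stay behind as a chain, with N8 triply bonded to C3 and a negative charge on N7.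

What does that cost? Before any number I turn to a forecast made from the structures alone. The forecaster reasoned that the two ring bonds would break together. The forecaster judged that this loss of carbon dioxide would need vigorous heating. The forecaster expected the strong bonds of carbon dioxide to repay only part of the cost. It reasoned that two sigma bonds would be lost and a charge-separated dipole created. It concluded that the products would sit above the closed ring in electronic energy.

Now I fix the footing. The setting, unless another is named: electronic energy, ωB97M-V/def2-TZVP//B3LYP-D3(BJ)/def2-SVP, the gas phase, with a barrier measured from the reactant at its lowest located minimum.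

At the saddle point the calculation arrives at a barrier that comes to 59.8 kcal/mol above the reactant at its lowest located minimum, in electronic energy at ωB97M-V/def2-TZVP//B3LYP-D3(BJ)/def2-SVP in the gas phase. The blind forecast of 40.0 kcal/mol for the barrier in electronic energy above the reactant at its lowest located minimum at ωB97M-V/def2-TZVP//B3LYP-D3(BJ)/def2-SVP in the gas phase was 19.8 kcal/mol too low.

I go through the kinds of energy now, one at a time. Zero-point energy comes next, and the step stands at a barrier that comes to 56.8 kcal/mol above the reactant at its lowest located minimum, in electronic energy with zero-point energy at ωB97M-V/def2-TZVP//B3LYP-D3(BJ)/def2-SVP in the gas phase. The enthalpy of activation is the heat content of the saddle point minus that of the reactant, at constant pressure, with vibrational energy included. For that quantity I write down a barrier that comes to 57.4 kcal/mol above the reactant at its lowest located minimum, in enthalpy at ωB97M-V/def2-TZVP//B3LYP-D3(BJ)/def2-SVP in the gas phase. Then free energy: the harmonic treatment yields a barrier that comes to 55.4 kcal/mol above the reactant at its lowest located minimum, in free energy (harmonic, 1 atm) at ωB97M-V/def2-TZVP//B3LYP-D3(BJ)/def2-SVP in the gas phase. I change the treatment of the low modes and reach a barrier that comes to 56.0 kcal/mol above the reactant at its lowest located minimum, in free energy (low modes after Grimme, 1 atm) at ωB97M-V/def2-TZVP//B3LYP-D3(BJ)/def2-SVP in the gas phase.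

The standard state is the last switch. My harmonic figure becomes a barrier that comes to 55.4 kcal/mol above the reactant at its lowest located minimum, in free energy (harmonic, 1 M) at ωB97M-V/def2-TZVP//B3LYP-D3(BJ)/def2-SVP in the gas phase. With the low modes treated as before, I have a barrier that comes to 56.0 kcal/mol above the reactant at its lowest located minimum, in free energy (low modes after Grimme, 1 M) at ωB97M-V/def2-TZVP//B3LYP-D3(BJ)/def2-SVP in the gas phase.

Where does the count start? Every barrier so far starts from one zero. The second starting point gives a barrier that comes to 59.4 kcal/mol above the minimum at the reactant end of the path, in electronic energy at ωB97M-V/def2-TZVP//B3LYP-D3(BJ)/def2-SVP in the gas phase.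

Now I follow the step to its end. The path ends with a reaction energy of 47.4 kcal/mol between the minima at the two ends of the path, in electronic energy at ωB97M-V/def2-TZVP//B3LYP-D3(BJ)/def2-SVP in the gas phase. The same two minima show a reaction energy of 41.2 kcal/mol between the minima at the two ends of the path, in electronic energy at B3LYP-D3(BJ)/def2-SVP in the gas phase. The separated molecules show a reaction energy of 51.5 kcal/mol between the separate, relaxed molecules of the two sides, in electronic energy at ωB97M-V/def2-TZVP//B3LYP-D3(BJ)/def2-SVP in the gas phase. On the reaction energy, the blind forecast of 18.0 kcal/mol for the reaction energy in electronic energy between the separate, relaxed molecules of the two sides at ωB97M-V/def2-TZVP//B3LYP-D3(BJ)/def2-SVP in the gas phase was 33.5 kcal/mol too low.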